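What happens at the atoms of this step, and how high is its barrier?

The ring of atoms in which the bonds change belongs to this reaction, `C=[CH:9][N:5]=[C:3]=N>>[H]/N=[CH:3]\[N:5]=[C:9]=C`: at the saddle point C9, H9, C3 and N5 make a ring of four atoms. The class of this step gathers steps that start from one molecule, drawn from two public data sets and recomputed at one level, in each of which, as here, a carbon-hydrogen bond forms, a carbon-hydrogen bond breaks, a carbon-nitrogen single bond becomes a double bond and a carbon-nitrogen double bond becomes a single bond. The class takes in which changing bonds share an atom and leaves out all else in a structure; in size the members go up to 8 non-hydrogen atoms.

Let us take the reactant slowly. It is one open-chain molecule, a carbodiimide with a vinyl group on N5. C9 is the inner carbon of that vinyl group: it bears H9, a double bond to the methylene end and a single bond to N5. N5 bears no hydrogen and has a double bond to C3. C3 is the central carbon of the carbodiimide, with its second double bond running to the end nitrogen, which carries a hydrogen of its own. C9 and C3 are both bonded to N5, so the carbon that holds H9 in the reactant and the carbon that holds it in the product stand one nitrogen apart. In this step C9-H9 breaks and C3-H9 forms, while C9-N5 rises to a double bond and N5-C3 drops to a single bond. In the product C9 bears no hydrogen and stands between two double bonds, and C3 bears the former H9 beside its double bond to the end nitrogen.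

The two barriers are taken from the minimum at the reactant end of the path; one level serves throughout, B3LYP-D3(BJ)/def2-SVP in the gas phase, for geometries and harmonic frequencies too; in this class one molecule passes through the saddle point. To the electronic barrier is added the change in zero-point energy, the energy that a molecule's vibrations keep even at absolute zero. With zero-point energy the barrier of this step reads 80.4 kcal/mol, in electronic energy 84.3 kcal/mol: they differ by the correction, -3.9 kcal/mol. Four in five of 46 counted steps of the class show a correction from -4.9 kcal/mol to -3.4 kcal/mol, median -3.9 kcal/mol; this step's correction lies inside that range. With only the electronic barrier of a further step in hand: take off 3.9 kcal/mol, keep 1.0 kcal/mol as margin; at least four of five counted steps lay inside. Here: 84.3 kcal/mol less 3.9 kcal/mol leaves 80.4 kcal/mol, against 80.4 kcal/mol computed: 0.0 kcal/mol apart, inside the margin.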